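`C[Si](C)(C)C[C:6]1=[CH:4][C@H:9](C)[O:7]1>>C[Si](C)(C)C[C:6](/[CH:4]=[CH:9]/C)=[O:7]`

`C[C@H:9]1[CH:4]=[C:6](C2OCCO2)[O:7]1>>C/[CH:9]=[CH:4]/[C:6](C1OCCO1)=[O:7]`

The two reactions shown share their class: either one, taken from left to right as drawn, is a four-electron ring opening of a 2H-oxete.

Both the (trimethylsilyl)methyl member and the 1,3-dioxolan-2-yl member have on the left-hand side a four-membered ring of three carbon atoms and one oxygen atom, with one carbon-carbon double bond in it. On the right-hand side of each stands an open-chain ketone with a carbon-carbon double bond next to its carbonyl group. The ring is O7, C6, C4, C9, with the double bond between C6 and C4 and a methyl group on C9. In both reactions O7-C9 breaks, which opens the ring. O7-C6 rises to a double bond, the carbonyl group of the right-hand side. C4-C9 rises to a double bond, drawn trans. C6-C4 drops to a single bond. The one group that is changed sits on C6 on both sides, on an atom whose bonds change: C6 is a ring carbon on the left-hand side and the carbonyl carbon on the right-hand side. In the (trimethylsilyl)methyl member this group is a methylene carbon bearing a silicon atom with three methyl groups. In the 1,3-dioxolan-2-yl member it is a five-membered ring of three carbon atoms and two oxygen atoms, attached through the carbon that stands between the two oxygen atoms.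

What is compared throughout is the electronic reaction energy in the gas phase; for both members the reaction energy is taken between the reactant and the product, each at its lowest located minimum, right-hand side less left-hand side; reaction energies are ranked with their signs, the more negative being the lower, and not ranked at 1.0 kcal/mol or less apart; at neither level is a structure relaxed again: reactants and products stand as optimised at B3LYP-D3(BJ)/def2-SVP.

Taken at M06-2X/def2-TZVP, the reaction energy is -24.9 kcal/mol in the (trimethylsilyl)methyl member's case and -23.7 kcal/mol in the 1,3-dioxolan-2-yl member's: a difference of 1.2 kcal/mol, and the (trimethylsilyl)methyl member lies lower.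

At ωB97M-V/def2-TZVP, -24.9 kcal/mol is computed as the reaction energy of the (trimethylsilyl)methyl member, -23.7 kcal/mol as that of the 1,3-dioxolan-2-yl member; the (trimethylsilyl)methyl member's reaction energy is the lower of the two, by 1.2 kcal/mol.

On paper, the 1,3-dioxolan-2-yl member's reaction forwards and the (trimethylsilyl)methyl member's backwards add up to an exchange, whose energy is the 1,3-dioxolan-2-yl member's reaction energy less the (trimethylsilyl)methyl member's.

The shifts from M06-2X/def2-TZVP to ωB97M-V/def2-TZVP are 0.0 kcal/mol (the (trimethylsilyl)methyl member) and 0.0 kcal/mol (the 1,3-dioxolan-2-yl member): the difference stays at +1.2 kcal/mol, the same to the tenth.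

For 367 counted pairs from 263 reactions of the class, one reaction energy shifts by 0.3 kcal/mol and a pair's difference by 0.4 kcal/mol (median sizes); in eight pairs out of ten the difference changes by 0.8 kcal/mol at most; a lower member is named at M06-2X/def2-TZVP in 295 pairs; at ωB97M-V/def2-TZVP that member stays lower in 279, gives way in none, and the call is too close in 16; the pairs counted for the class include this pair.

For a pair of the class that was not counted, the difference at M06-2X/def2-TZVP serves as the estimate at ωB97M-V/def2-TZVP, to within 0.8 kcal/mol eight times out of ten; the ranking is kept in 279 of 295 ranked pairs; single reaction energies are shifted no more than differences in this class: 0.3 kcal/mol against 0.4 kcal/mol in the median; whether either level is right in itself, these counts do not say.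

In this pair the difference is the same to the tenth at both settings, within the rule's 0.8 kcal/mol; the (trimethylsilyl)methyl member stays the lower member, at M06-2X/def2-TZVP and at ωB97M-V/def2-TZVP.

How often such an estimate holds was counted on some computed cases of the class; for further cases it may hold less often.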